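Two bonds decide `CO[C:3](=[S:8])[O:9][c:5]1ccc(C(F)(F)F)cc1>>CO[C:3]([S:8][c:5]1ccc(C(F)(F)F)cc1)=[O:9]`: C5-S8 forms and C5-O9 breaks. In the same step, O9-C3 rises to a double bond and C3-S8 drops to a single bond. Look at the two ends as drawn. On the left, C3 carries the methoxy group, a double bond to S8 and a single bond to O9, and O9 links C3 to the ring. On the right, C3 carries the same methoxy group, O9 is the double-bonded atom, and S8 links C3 to the ring. The trifluoromethyl group stays on the ring carbon opposite C5.

The step drawn here, read from left to right, is a 1,3 shift of an aryl group from oxygen to sulfur in O-aryl thiono compounds.

A chemist planning this step wants one number straight away: how high is the barrier? More questions stand behind that one. From where is the barrier counted? What becomes of it when the same structures are treated at other levels of theory? What does a surrounding medium do to it? And where does the step lead?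

One convention covers what comes next: unless the sentence names something else, read every energy as electronic energy at ωB97M-V/def2-TZVP on geometries from B3LYP-D3(BJ)/def2-SVP in the gas phase and every barrier as measured from the reactant at its lowest located minimum. This step has a barrier of 43.7 kcal/mol above the reactant at its lowest located minimum, in electronic energy at ωB97M-V/def2-TZVP//B3LYP-D3(BJ)/def2-SVP in the gas phase.

A barrier is the gap between two points, and the lower point has to be chosen. Only one molecule takes part here, so there are no two partners to keep apart. The minimum at the reactant end of the path is a starting point of its own. From there, the same saddle point has a barrier of 39.6 kcal/mol above the minimum at the reactant end of the path, in electronic energy at ωB97M-V/def2-TZVP//B3LYP-D3(BJ)/def2-SVP in the gas phase.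

Now hold the structures fixed and change only the method behind the energy. Here, level after level on the same structures (the saddle point and the minima on both sides, from B3LYP-D3(BJ)/def2-SVP), the barrier in electronic energy above the reactant at its lowest located minimum in the gas phase reads 42.4 kcal/mol at B3LYP-D3(BJ)/def2-SVP, 47.1 kcal/mol at M06-2X/6-31G(d), 40.9 kcal/mol at PBE0-D3(BJ)/def2-TZVP, 44.2 kcal/mol at ωB97X-D/def2-TZVP and 43.7 kcal/mol at ωB97M-V/def2-TZVP.

Each comparison below starts from the level that supplied the geometries. For the first, in electronic energy in the gas phase, the change from B3LYP-D3(BJ)/def2-SVP to M06-2X/6-31G(d)//B3LYP-D3(BJ)/def2-SVP raises the barrier, counted from the reactant at its lowest located minimum, by 4.7 kcal/mol. For the second, in electronic energy in the gas phase, the change from B3LYP-D3(BJ)/def2-SVP to PBE0-D3(BJ)/def2-TZVP//B3LYP-D3(BJ)/def2-SVP lowers the barrier, counted from the reactant at its lowest located minimum, by 1.5 kcal/mol. For the third, in electronic energy in the gas phase, the change from B3LYP-D3(BJ)/def2-SVP to ωB97X-D/def2-TZVP//B3LYP-D3(BJ)/def2-SVP raises the barrier, counted from the reactant at its lowest located minimum, by 1.8 kcal/mol.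

Last comes the medium, with two solvents, each treated by two continuum models. For the first solvent, going from the gas phase to a conductor-like polarizable continuum model of acetonitrile at B3LYP-D3(BJ)/def2-SVP, in electronic energy, moves the barrier, counted from the reactant at its lowest located minimum, by 0.0 kcal/mol: the two values count as about the same, and going from the gas phase to the SMD (solvation model based on density) continuum model of acetonitrile at B3LYP-D3(BJ)/def2-SVP, in electronic energy, moves the barrier, counted from the reactant at its lowest located minimum, by 0.2 kcal/mol: the two values count as about the same. For the second, going from the gas phase to a conductor-like polarizable continuum model of toluene at B3LYP-D3(BJ)/def2-SVP, in electronic energy, moves the barrier, counted from the reactant at its lowest located minimum, by 0.0 kcal/mol: the two values count as about the same, and going from the gas phase to the SMD (solvation model based on density) continuum model of toluene at B3LYP-D3(BJ)/def2-SVP, in electronic energy, moves the barrier, counted from the reactant at its lowest located minimum, by 0.1 kcal/mol: the two values count as about the same.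

That leaves the end of the path. The two ends show a reaction energy of -16.7 kcal/mol between the minima at the two ends of the path, in electronic energy at B3LYP-D3(BJ)/def2-SVP in the gas phase. The same two ends show a reaction energy of -18.5 kcal/mol between the minima at the two ends of the path, in electronic energy at ωB97M-V/def2-TZVP//B3LYP-D3(BJ)/def2-SVP in the gas phase.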